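The question is how the group on the ring of the dienophile bears on the barrier of one cycloaddition, in its bromo, fluoro, chloro and methylthio members.

On the diene `[CH2:1]=[CH:8][C:9](=[CH2:3])Br`, common to all four members, bromine sits on the inner carbon C9. The end carbon C3 is bonded to C9, and the end carbon C1 is bonded to C8. On the dienophile of the bromo member, `O=C1[CH:2]=[CH:7]C(=O)C(Br)=C1`, the reacting carbons C2 and C7 each bear one hydrogen and one carbonyl carbon. The varied group stands on the other double bond of the ring, on the carbon joined to the carbonyl carbon next to C7. It is bonded to no reacting atom. The other three dienophiles are `O=C1C=CC(=O)C(F)=C1`, `O=C1C=CC(=O)C(Cl)=C1` and `CSC1=CC(=O)C=CC1=O`. The bromo, fluoro and chloro members put a halogen atom straight on that ring carbon; the methylthio member puts a sulfur atom there, and the sulfur carries a methyl group.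

The step for the bromo member is `Br[C:9]([CH:8]=[CH2:1])=[CH2:3].O=C1C=C(Br)C(=O)[CH:7]=[CH:2]1>>O=C1C=C(Br)C(=O)[C@@H:7]2[CH2:3][C:9](Br)=[CH:8][CH2:1][C@H:2]12`. Two bonds form, C1-C2 and C3-C7, and the reacting atoms make a ring of six atoms at the transition state. C8-C9 rises to a double bond, and C1-C8, C3-C9 and C2-C7 drop to single bonds.

The forecaster reasoned that the barrier would fall as the ring of the dienophile became a better electron acceptor. It reasoned that chlorine and bromine would withdraw density with much less lone-pair donation than fluorine. It judged that chlorine would be slightly the stronger net withdrawer, and that the chloro member would have the lowest barrier with the bromo member close behind. The forecaster expected that lone-pair donation would partly cancel the inductive pull of fluorine, and that the fluoro member would come next. The forecaster expected that the sulfur lone pair would push density into the ring, and that the methylthio member would have the highest barrier by a clear margin.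

Now the energies: unless something else is named, barriers are counted from the separated molecules and given in electronic energy, in the gas phase, at ωB97M-V/def2-TZVP//B3LYP-D3(BJ)/def2-SVP. Each member's transition state is the exo one; the endo paths are not compared here. The blind forecast that the barriers would rise in the order the chloro member, the bromo member, the fluoro member and the methylthio member stays open: the calculation does not settle it: in rising order of the barrier in electronic energy above the separated molecules at ωB97M-V/def2-TZVP//B3LYP-D3(BJ)/def2-SVP in the gas phase: the bromo member, 15.8 kcal/mol, and the chloro member, 15.9 kcal/mol, and the methylthio member, 15.9 kcal/mol, and the fluoro member, 16.0 kcal/mol, about the same. The calculation arrives at a range of 0.2 kcal/mol between the lowest and the highest value of the barrier in electronic energy above the separated molecules at ωB97M-V/def2-TZVP//B3LYP-D3(BJ)/def2-SVP in the gas phase in the series. The method used for the geometries yields a range of 0.3 kcal/mol between the lowest and the highest value of the barrier in electronic energy above the separated molecules at B3LYP-D3(BJ)/def2-SVP in the gas phase in the series.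

What else moves from member to member? Start with the reaction energy. In rising order of the reaction energy in electronic energy between the separate, relaxed molecules of the two sides at ωB97M-V/def2-TZVP//B3LYP-D3(BJ)/def2-SVP in the gas phase: the bromo member, -46.0 kcal/mol, and the chloro member, -46.0 kcal/mol, and the methylthio member, -46.0 kcal/mol, and the fluoro member, -45.9 kcal/mol, about the same.

How far have the two new bonds come at the transition state, and what charges do the reacting carbons carry? The bond orders are of Wiberg's kind, in the IAO basis and the charges are IAO charges, at B3LYP-D3(BJ)/def2-SVP. C1-C2 has made 33% of its change in bond order at the transition state of the bromo member, and C3-C7 has made 36% of its change in bond order. C3-C7 and C1-C2 are about equally far along at the transition state of the fluoro member, and at the transition state of the chloro member, C3-C7 and C1-C2 are about equally far along. At the transition state of the methylthio member, C3-C7 and C1-C2 are about equally far along. The transition state is early in all four members.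

At the C3-C7 pair the calculation places -0.24 e on C3 at the transition state of the bromo member and -0.17 e on C7. Beside these stand -0.24 e on C3 at the transition state of the fluoro member and -0.18 e on C7. Then come -0.24 e on C3 at the transition state of the chloro member and -0.17 e on C7. Alongside stand -0.25 e on C3 at the transition state of the methylthio member and -0.17 e on C7.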